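The forecaster could see the two drawn molecules, the product, and the list of bonds that change. It could see no energy, no distance and no geometry from any calculation. To fix the names: partner A is `[O-:4][N+:3]#[C:9]c1ccccc1Cl`, which bears N3, O4 and C9, and partner B is `[CH2:2]=[CH:5]SC`, which bears C2 and C5. In partner A the carbon C9 carries the chlorophenyl ring and is drawn triply bonded to N3, which holds O4. In partner B the carbon C5 carries the methylthio group and C2 is the methylene end. The product `CS[C@H:5]1[CH2:2][O:4][N:3]=[C:9]1c1ccccc1Cl` contains a ring of five atoms, closed by two new bonds: C9-C5 forms and O4-C2 forms. The labelled equation is `Clc1ccccc1[C:9]#[N+:3][O-:4].CS[CH:5]=[CH2:2]>>CS[C@@H:5]1[C:9](c2ccccc2Cl)=[N:3][O:4][CH2:2]1`.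

From these drawings the forecaster reasoned that the methylthio group would steady positive character growing at C5. It therefore expected the carbon-carbon contact to be the tighter of the two at the top of the climb, and it expected the oxygen-carbon contact to be the wider one, but this inference runs the usual rule backwards: positive character at C5 goes with bonding that leads at C2. For the height of the climb, the forecaster reasoned that the sulfur group should ease the reaction by pushing up the frontier level of the alkene. It thought that the chlorophenyl group, twisted away by its ortho chlorine, would add something back. As for the look of the top of the climb, the forecaster pictured a geometry still close to the starting molecules, and it guessed an early position.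

Now to the computed saddle point, geometry before energy. The reacting atoms there form a ring of five atoms, and the motion across the top is marked by a single imaginary frequency of 436i cm-1. The optimised structure has C9-C5 at 2.22 Å at the transition state. On this carbon-carbon distance, the forecast of 2.15 Å for C9-C5 came out 0.07 Å too short, which counts as a hit. The other new contact comes out as O4-C2 at 2.23 Å. The forecast of 2.40 Å for O4-C2 came out 0.17 Å too long.

How far have the two new bonds come at this point? A word on definitions is needed here: bond orders are Wiberg bond orders in the IAO basis and charges are IAO charges, at B3LYP-D3(BJ)/def2-SVP. By that measure, C9-C5 has made 32% of its change in bond order at the transition state, and O4-C2 has made 28% of its change in bond order. Seen as one figure, on average the two forming bonds stand at 30% of their change in bond order. Regarding the position of the saddle point along the way, the blind forecast that the transition state would be early holds: this is an early transition state.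

What is left is the height of the climb. The convention for the energies: barriers are counted from the separated molecules; unless something else is named they are given in electronic energy, in the gas phase, at ωB97X-D/def2-TZVP//B3LYP-D3(BJ)/def2-SVP. A split of the climb into its parts is available, and the 20.9 kcal/mol of electronic energy to distort partner A, the 10.1 kcal/mol of electronic energy to distort partner B and the electronic interaction energy of -19.1 kcal/mol between them add up to the barrier of 11.9 kcal/mol in electronic energy above the separated molecules at B3LYP-D3(BJ)/def2-SVP in the gas phase. For the climb itself the calculation arrives at a barrier in electronic energy above the separated molecules at ωB97X-D/def2-TZVP//B3LYP-D3(BJ)/def2-SVP in the gas phase that comes to 20.2 kcal/mol. Against that figure, the blind forecast of 12.0 kcal/mol for the barrier in electronic energy above the separated molecules at ωB97X-D/def2-TZVP//B3LYP-D3(BJ)/def2-SVP in the gas phase came out 8.2 kcal/mol too low.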